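The question is how high the barrier of the step `C1(C)(CC(/C=C/c2cc(OC)cc(OC)c2)=CC(C)([N:3]1CCC[CH2:2][Br:5])C)C>>C1(CC(C)(C)[N+:3]2(C(C=1)(C)C)[CH2:2]CCC2)/C=C/c1cc(OC)cc(OC)c1.[Br-:5]` comes out, and how long its two changing bonds are at the transition state.

On seeing the structures, the forecaster thought of the lone pair on N3 attacking C2 from the back side and expelling bromide. As drawn, the step is a displacement of bromide by an amine of the same chain, which closes a ring. In the reactant N3 bears a chain of four carbons, with Br5 on the terminal carbon C2. The N3-C2 bond forms and C2-Br5 breaks. The product is a cation with a new five-membered ring, next to a bromide anion.

The forecaster reasoned that a neutral molecule would give an ion pair here, and it argued that only the mutual attraction of the developing charges would stabilise them. It judged this the main contribution to the height of the barrier. The forecaster judged N3 strongly basic and rich in electrons, and it thought this would help. Bromide was thought to be a good leaving group, which should lower the barrier. The short tether should reduce the cost of approach, but it should also bend the angle at C2 somewhat. In the forecaster's view, the four methyl groups on the carbons flanking N3 would make quaternisation costly. The forecaster concluded that the separating charges would demand a heavily stretched C2-Br5 bond at the saddle point. The forecaster expected N3-C2 to be fairly advanced there, and it thought the methyl groups would keep that bond somewhat long.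

The energies and structures were obtained with a neural network potential named OrbMol v2. Before any energy, one convention: the measure is gas-phase electronic energy, from the minimum on the reactant side, unless noted. The calculation shows a 28.7 kcal/mol barrier. The blind guess of 25.0 kcal/mol for the barrier came out 3.7 kcal/mol too low. The step also carries a reaction energy that comes to 8.1 kcal/mol from start to end of the path, the products lying together as an ion pair. The barrier belongs to a single starting conformer.

Now the two bonds. The bond orders are Wiberg values, by GFN2-xTB. The new bond comes with N3-C2 at 1.54 Å at the path's product end. Beside it stand a bond order of 0.37 for N3-C2 at the saddle and N3-C2 measuring 2.03 Å at the saddle. The forecast of 2.07 Å for N3-C2 came out 0.04 Å too long. The bond to bromine has C2-Br5 measuring 1.95 Å in the path's first minimum. Next come a bond order of 0.50 for C2-Br5 at the saddle and C2-Br5 measuring 2.55 Å in the transition state. The guess of 2.60 Å for C2-Br5 ended up 0.05 Å too long. The potential aims to copy ωB97M-V in def2-TZVPD. The uphill reaction energy belongs to the gas phase. A polar solvent stabilises the ammonium and bromide ions, and there such a ring closure runs downhill.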